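The groups at the reacting atoms can be read straight from the drawing: `CC(=O)[N-:2]/[N+:7](C)=[N:6]/C.C/[CH:8]=[CH:3]/CC#N>>CC(=O)[N:2]1[N:7](C)[N:6](C)[C@H:8](C)[C@H:3]1CC#N`. The step drawn here, read from left to right, is a 1,3-dipolar cycloaddition of an azimine to an alkene.

The azimine is a chain of three nitrogens. N2, at one end, carries an acetyl group and the formal minus charge. N7, in the middle, carries a methyl group and the formal plus charge. N6, at the other end, carries a methyl group and is double-bonded to N7. The alkene is a nitrile with a trans double bond between C8 and C3; C8 carries a methyl group, and C3 carries a cyanomethyl group.

The product is one neutral molecule built around a saturated ring of five atoms: N2, N7, N6, C8 and C3. Two bonds are new on the product side. N6-C8 joins the methyl-bearing end of the azimine to the methyl-bearing alkene carbon, and N2-C3 joins the acetyl-bearing end to the carbon with the cyanomethyl group. No link between two atoms is gone on the product side. N6-N7 drops to a single bond, and C8-C3 drops to a single bond. The formal charges on N2 and N7 are gone in the product. C8 and C3 are stereocentres there, each drawn with a defined configuration.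

In this class two molecules become one; a reaction energy here is the product side's energy less the reactant side's, taken between the separate, relaxed molecules of the two sides; everything here is at B3LYP-D3(BJ)/def2-SVP in the gas phase, the geometries and harmonic frequencies too. This step's reaction energy is -48.5 kcal/mol in electronic energy and -43.7 kcal/mol with zero-point energy: a correction of +4.8 kcal/mol. Every vibration keeps some energy even at absolute zero, its zero-point energy; one molecule made from two has more vibrations than the two had together. For the 22,029 computed steps of whatever class in which two molecules become one, the largest with 28 non-hydrogen atoms, +4.5 kcal/mol is the median correction, and from +3.4 kcal/mol to +5.6 kcal/mol lie four in five; without a class to go by, the estimate is the electronic reaction energy plus 4.5 kcal/mol, give or take 1.1 kcal/mol. That margin comes from the classes counted, most of them cycloadditions, and holds less often outside them. In this class by itself 232 steps are counted: a median correction of +4.6 kcal/mol, with four in five from +4.2 kcal/mol to +5.1 kcal/mol; this step lies inside that range. On a further step of the class the estimate of the reaction energy with zero-point energy is its electronic reaction energy plus 4.6 kcal/mol, give or take 0.5 kcal/mol, that range's farthest reach from its median; the two margins come from how far the corrections scatter; the error of the level itself is in neither. On this step the coarser rule gives -44.0 kcal/mol against -43.7 kcal/mol computed: 0.3 kcal/mol apart, inside the coarser rule's margin of 1.1 kcal/mol. By the class's rule the estimate is -48.5 kcal/mol plus 4.6 kcal/mol, or -43.9 kcal/mol: a gap of 0.2 kcal/mol to the computed -43.7 kcal/mol, inside that rule's margin of 0.5 kcal/mol; on this step the class's rule is the closer of the two.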